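Bonds to make and break in `COC(OC)[C:9]#[CH:7].C[S:4][OH:5]>>COC(OC)/[CH:9]=[CH:7]/[S@@:4](C)=[O:5]`: O5-H5 breaks and H5 lands on C9 in the new C9-H5 bond, while S4 attaches to C7 in the new C7-S4 bond. Two bonds form and one breaks, all in one step. The carbon partner is a terminal alkyne. C7 is the end carbon of the triple bond and carries its own hydrogen; C9 is the inner carbon. Next to C9 sits a saturated carbon bearing two methoxy groups and one hydrogen. The other partner is methanesulfenic acid: S4 carries a methyl group and O5, and O5 carries H5. Note to self on the product, a vinyl sulfoxide: C9-C7 is drawn as a double bond, and each of its carbons now bears one hydrogen. S4 on C7 and the methoxy-bearing carbon on C9 are drawn trans across it. O5 has lost its hydrogen and is drawn doubly bonded to S4, which is a stereogenic centre.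

43 reactions that we have computed ourselves make up a card (the numbers of one class's reactions, counted together) of this reaction's class: each is, as drawn, a syn addition of a sulfenic acid to an alkyne over five centres, giving the vinyl sulfoxide; all of them pair a terminal alkyne with methanesulfenic acid or another sulfenic acid; where a reaction has more than one path, the card counts the one that forms the new stereogenic double bond in the (E) form. From one of the card's reactions to the next the group on the triple bond and the group on the sulfur of a sulfenic acid change; nothing else that is drawn differs among them. The level is ωB97M-V/def2-TZVP//B3LYP-D3(BJ)/def2-SVP in the gas phase, the energies are electronic, and a barrier counts from the separated molecules. Eight of ten barriers of the card lie between 9.9 kcal/mol and 17.8 kcal/mol; the median is 14.5 kcal/mol. With each member left out in turn, the median of the others misses its barrier by 2.6 kcal/mol on the mean and comes within two kcal/mol for 42% of them. The other members' median gives this reaction 14.6 kcal/mol. The calculation on this reaction itself puts the barrier at 12.4 kcal/mol. Among the card's barriers this one lies inside the span that holds eight of ten. At 2.2 kcal/mol too high, the estimate's miss is about as large as the card's mean error of 2.6 kcal/mol. At the saddle point, eight of ten of the card's reactions show C9-H5 at 1.41 Å to 1.57 Å; estimate 1.49 Å, calculation 1.49 Å; eight of ten of the card's reactions show C7-S4 at 2.28 Å to 2.38 Å; estimate 2.33 Å, calculation 2.31 Å; eight of ten of the card's reactions show O5-H5 at 1.09 Å to 1.19 Å; estimate 1.14 Å, calculation 1.14 Å.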